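Which bonds change in this step, and what barrier does the calculation give for it, set beside the steps of its class? Read from the drawing `CS[C:6](=[S:3])[O:8][CH2:4][C@@H:2](C)C(F)(F)F>>CS[C:6]([SH:3])=[O:8].C[C:2](C(F)(F)F)=[CH2:4]`, a methylthio group, the doubly bonded sulfur S3 and the oxygen O8 sit on C6.

The step drawn here, read from left to right, is a Chugaev elimination.

The reactant `CS[C:6](=[S:3])[O:8][CH2:4][C@@H:2](C)C(F)(F)F` is a dithiocarbonate ester: O8 joins C6 to the methylene carbon C4, and C4 is bonded to the stereocentre C2. C2 carries four different substituents: H2, a methyl group, a trifluoromethyl group and C4. S3 and H2 belong to the same molecule and stand at the two ends of the chain S3, C6, O8, C4, C2, H2. H2 is the one hydrogen on C2; the two hydrogens on C4 stay in place. Two bonds break: H2-C2 and C4-O8. One bond forms, H2-S3, and H2 thereby passes from carbon to sulfur. In the same step, C2-C4 rises to a double bond, O8-C6 rises to a double bond, and C6-S3 drops to a single bond. At the saddle point the reacting atoms form a ring of six atoms: H2, S3, C6, O8, C4 and C2. One molecule gives two. New in `CS[C:6](=[O:8])[SH:3]` are the thiol hydrogen on S3 and the carbonyl oxygen O8 on C6; new in `[CH2:4]=[C:2](C)C(F)(F)F` is the C2-C4 double bond, where C2 bears the methyl and trifluoromethyl groups and C4 is a methylene end.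

Barriers from the reactant at its lowest located minimum, in electronic energy, in the gas phase, on geometries optimised at B3LYP-D3(BJ)/def2-SVP. Between B3LYP-D3(BJ)/def2-SVP and B3LYP-D3(BJ)/def2-TZVP this step's barrier moves by -2.2 kcal/mol: from 40.6 kcal/mol to 38.4 kcal/mol. In its class, 105 steps computed alike, the same change comes to -1.6 kcal/mol in the median and to between -2.3 kcal/mol and -1.0 kcal/mol in eight of ten: this step lies inside that span. For a next step of this class computed alike: add the class's median to the barrier at B3LYP-D3(BJ)/def2-SVP and allow for 0.7 kcal/mol: in eight of ten or more of these steps the sum lay that near the barrier at B3LYP-D3(BJ)/def2-TZVP. On this step itself 40.6 kcal/mol with the median added gives 39.0 kcal/mol, 0.6 kcal/mol from the 38.4 kcal/mol at B3LYP-D3(BJ)/def2-TZVP: within that allowance; taken as it is, the barrier at B3LYP-D3(BJ)/def2-SVP misses that at B3LYP-D3(BJ)/def2-TZVP by 2.2 kcal/mol; this step is itself among the 105 steps counted.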